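I look at `OC1([CH2:2][C:5]#[N:3])CC1` beside `OC1([CH2:2][N+:3]#[C-:5])CC1`, and I begin where the forecaster began. The forecaster pictured a shift of C2 from one end of the cyano group to the other. It reasoned that C2 would swing around the triple bond while C5 and N3 stayed attached to one another. That should give a triangle at the top of the path, with C2 bridging both atoms.

I check this against the drawing. C2 is a methylene carbon. It hangs on the ring carbon that also bears the hydroxyl group, and that ring has three members. On the reactant side C2 is bonded to C5. On the product side it is bonded to N3. C2-C5 breaks. C2-N3 forms. Two bonds change, and the reacting atoms close a ring of three.

Next, the distances. The forecaster expected both bridging contacts to be stretched beyond ordinary single bonds, because the bridging carbon would be bonded properly to neither atom. The forecaster thought the isonitrile would be the less stable isomer. From that it inferred that the transition state should look more like the product than like the reactant. So it guessed that the contact to nitrogen would be the shorter of the two.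

Then the height. The forecaster judged that the cyclopropane ring and the hydroxyl group could do little for the cationic character it expected at C2, since both would sit one atom away, but it was mistaken about the ring, which is bonded directly to C2 and can stabilise a positive charge there. From that mistaken premise it expected a barrier close to that of the parent alkyl rearrangement. That barrier should be high, it argued, because the reverse direction would itself be activated and the energy cost of the reaction would come on top.

Now I move to the calculation. I start with geometry. The calculation gives a C2-C5 distance of 1.47 Å at the reactant end of the path, and a C2-N3 distance of 1.42 Å at the product end of the path. Those are my reference lengths. At the saddle point the calculation gives 1.88 Å for C2-N3 and 1.87 Å for C2-C5 at the transition state.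

How far has each bond come? One convention is needed here: the bond orders are of Wiberg's kind, in the IAO basis and the charges are IAO charges, at B3LYP-D3(BJ)/def2-SVP. The calculation finds C2-N3 with a bond order of 0.44 at the transition state and C2-C5 with a bond order of 0.47. By the same count, on average the two forming and breaking bonds stand at 49% of their change in bond order. As for the course of the path, the path runs in one stage.

What about the polarity that the forecaster pictured? The calculation puts -0.29 e on C2 at the reactant end of the path and 0.12 e on C5. At the top it puts -0.13 e on C2 at the transition state and -0.10 e on C5.

Now energy. The convention comes before the number: barriers are counted from the minimum at the reactant end of the path; unless something else is named they are given in electronic energy, in the gas phase, at ωB97M-V/def2-TZVP//B3LYP-D3(BJ)/def2-SVP. The calculation gives a barrier of 55.9 kcal/mol in electronic energy above the minimum at the reactant end of the path at ωB97M-V/def2-TZVP//B3LYP-D3(BJ)/def2-SVP in the gas phase. For the whole step it gives a reaction energy of 20.3 kcal/mol in electronic energy between the minima at the two ends of the path at ωB97M-V/def2-TZVP//B3LYP-D3(BJ)/def2-SVP in the gas phase.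

I go through the guesses one at a time. On the forming bond, the blind forecast of 1.80 Å for C2-N3 at the transition state came out 0.08 Å too short, which counts as a hit. On the breaking bond, the forecast of 1.86 Å for C2-C5 came out 0.01 Å too short, which counts as a hit. On where the saddle point lies, the blind forecast that the transition state would be late does not hold: this is a central transition state. On the height, the blind forecast of 58.0 kcal/mol for the barrier in electronic energy above the minimum at the reactant end of the path at ωB97M-V/def2-TZVP//B3LYP-D3(BJ)/def2-SVP in the gas phase came out 2.1 kcal/mol too high.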